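`CCO[C:8]1=[CH:3][C@@H:5]2O[C@H:2]1[CH:6]=[CH:1]2>>CCO[C:8]#[CH:3].o1[cH:5][cH:1][cH:6][cH:2]1`

`Fc1cc(F)cc([C:8]2=[CH:3][C@@H:5]3O[C@H:2]2[CH:6]=[CH:1]3)c1>>Fc1cc(F)cc([C:8]#[CH:3])c1.o1[cH:5][cH:1][cH:6][cH:2]1`

One class holds both reactions shown: taken from left to right as drawn, either one is a retro-Diels-Alder loss of an alkyne from a 7-oxanorbornadiene to a furan.

A single group separates the two structures: C8 bears an ethoxy group in the ethoxy member and a 3,5-difluorophenyl group in the 3,5-difluorophenyl member. The left-hand side of each reaction is one bicyclic molecule, in which the bridgehead carbons C2 and C5 are joined through the ring oxygen and through two carbon bridges, each holding one double bond, C8-C3 and C1-C6. The right-hand side is two separate molecules, an alkyne and furan. Two bonds break, C5-C3 and C2-C8, and neither is present on the right-hand side. In the furan ring, C5-C1 and C6-C2 each rise to a double bond, and C1-C6 drops to a single bond. In the alkyne, C8-C3 rises to a triple bond. The changed group sits directly on C8, an atom whose bonds change, on both sides of each reaction. On the right-hand side, C8 is one end of the alkyne, and C3, bearing hydrogen, is the other. In the ethoxy member, the group's oxygen is bonded to C8, with the ethyl part further off. In the 3,5-difluorophenyl member, a ring carbon is bonded to C8, with the two fluorine atoms further off. The furan is the same molecule in both members and carries neither group.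

The same structures, those optimised in the gas phase, are used in both media; only the medium changes; the reaction energies stay electronic and at B3LYP-D3(BJ)/def2-SVP; a reaction energy is, for both members, the difference between the separate, relaxed molecules of the two sides, left-hand side subtracted from right-hand side; which member has the lower, that is the more negative, reaction energy is said only for differences above 1.0 kcal/mol.

The ethoxy member's reaction energy in the gas phase amounts to 20.2 kcal/mol, the 3,5-difluorophenyl member's to 13.0 kcal/mol, so that the 3,5-difluorophenyl member lies 7.2 kcal/mol lower.

In a conductor-like polarizable continuum model of acetonitrile, 19.3 kcal/mol is computed as the reaction energy of the ethoxy member, 13.2 kcal/mol as that of the 3,5-difluorophenyl member; the difference comes to 6.1 kcal/mol, and the lower value belongs to the 3,5-difluorophenyl member.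

Run the 3,5-difluorophenyl member's reaction forwards and the ethoxy member's backwards, on paper: the energy of that exchange is the 3,5-difluorophenyl member's reaction energy less the ethoxy member's.

Putting the conductor-like model of acetonitrile in place of the gas phase shifts the ethoxy member's reaction energy by -0.9 kcal/mol and the 3,5-difluorophenyl member's by +0.2 kcal/mol; the difference reads -7.2 kcal/mol in the gas phase and -6.1 kcal/mol in the conductor-like model of acetonitrile and so changes by 1.1 kcal/mol.

In this class, where 202 pairs of 157 reactions are counted, by size, reaction energies shift by 1.0 kcal/mol in the median and differences change by 0.4 kcal/mol; eight in ten differences change by no more than 0.8 kcal/mol; a lower member can be named in the gas phase in 108 pairs: in the conductor-like model of acetonitrile the same member is lower in 99, the other in none, and the call is too close in 9; that count includes this pair.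

If a further pair from the class is to be judged, no correction is applied: the difference in the gas phase is taken over in the conductor-like model of acetonitrile, and eight times out of ten that misses by 0.8 kcal/mol or less; the ranking is kept in 99 of 108 ranked pairs; the 0.4 kcal/mol of a difference compares with 1.0 kcal/mol for a reaction energy on its own: at least double; whether the continuum model is right in itself, these counts do not say.

Carried over unchanged, this pair's difference would be off by 1.1 kcal/mol, outside the 0.8 kcal/mol allowed; in the gas phase as in the conductor-like model of acetonitrile, the lower reaction energy belongs to the 3,5-difluorophenyl member.

How often such an estimate holds was counted on some computed cases of the class; for further cases it may hold less often.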